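All the forecaster had in hand was the drawing of the step, the bonds that change, the level and the medium; it saw no number from the calculation, neither an energy nor a length. As drawn, the step runs `C[Si](C)(C)Oc1cc[n:5]cc1.[CH2:3]1[O:9][O:2]1>>C[Si](C)(C)Oc1cc[n+:5]([O-:9])cc1.[CH2:3]=[O:2]`. As drawn, from left to right, this step is an oxidation of a pyridine at nitrogen to its N-oxide by a dioxirane. Partner A is `C[Si](C)(C)Oc1cc[n:5]cc1`, which bears N5, and partner B is `[CH2:3]1[O:9][O:2]1`, which bears O2, C3 and O9. Partner A is a six-membered ring with one nitrogen, N5, and a silyloxy group on the ring carbon opposite N5. Partner B is a three-membered ring of C3, O9 and O2, with two hydrogens on C3 and nothing else attached. Two bonds break and one forms: N5-O9 is the new bond, O9-O2 and O9-C3 are lost, and O2-C3 rises to a double bond. For someone who makes molecules, the drawing says one thing plainly: O9 ends up on N5, and C3 leaves with O2 as a small carbonyl compound.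

The forecaster pictured N5 attacking O9 as the weak O9-O2 bond gave way. It reasoned that O9-C3 would then collapse as C3 and O2 relaxed into the carbonyl. The forecaster expected a large driving force, since a weak peroxide bond would be traded for a strong carbonyl and a nitrogen-oxygen bond. The silyloxy group should push electron density onto N5 and make it a keener nucleophile. The forecaster thought the bare C3 of partner B would also help, with no alkyl groups to get in the way of a strong electrophile. Both features were thought to bring the barrier down. The forecaster inferred a single figure for the barrier from all this. At the saddle point the oxygen-oxygen bond should be stretched only moderately from its length in the ring. The nitrogen-oxygen bond would still be long there, with the lone pair on N5 only beginning to engage. The forecaster concluded that the transition state would be early, because the forming bond would have made less progress than the breaking bond and the step would release so much energy.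

In the calculation, the path runs in one stage. The peroxide link of partner B comes out with O9-O2 at 1.49 Å at the reactant end of the path and O9-O2 at 1.94 Å at the transition state. The forecast of 1.85 Å for O9-O2 turned out 0.09 Å too short, which counts as a hit. The new link to nitrogen comes with N5-O9 at 1.28 Å at the product end of the path and N5-O9 at 1.78 Å at the transition state. The forecast of 1.98 Å for N5-O9 turned out 0.20 Å too long. The remaining link in the ring has O9-C3 at 1.38 Å at the reactant end of the path and O9-C3 at 1.44 Å at the transition state.

For the energies, unless something else is named, an energy here is an electronic energy with zero-point energy at PBE0-D3(BJ)/def2-TZVP on geometries from B3LYP-D3(BJ)/def2-SVP in the gas phase and a barrier is counted from the separated molecules. The step overall carries a reaction energy that comes to -29.2 kcal/mol between the separate, relaxed molecules of the two sides, in electronic energy with zero-point energy at PBE0-D3(BJ)/def2-TZVP//B3LYP-D3(BJ)/def2-SVP in the gas phase. What does it cost to bring the two molecules into shape? The electronic distortion energy of partner A at B3LYP-D3(BJ)/def2-SVP in the gas phase, 1.8 kcal/mol, is smaller than that of partner B, 32.2 kcal/mol, and the two distorted partners then meet with an electronic interaction energy of -25.9 kcal/mol between the two distorted partners at the transition state at B3LYP-D3(BJ)/def2-SVP in the gas phase. On the orbital side, the gap from the HOMO of partner A to the LUMO of partner B at B3LYP-D3(BJ)/def2-SVP, 6.0 eV, is smaller than the gap from the HOMO of partner B to the LUMO of partner A at B3LYP-D3(BJ)/def2-SVP, 7.2 eV. How high is the pass? Level after level on the same structures (the saddle point and the minima on both sides, from B3LYP-D3(BJ)/def2-SVP), the barrier in electronic energy with zero-point energy above the separated molecules in the gas phase reads 8.0 kcal/mol at B3LYP-D3(BJ)/def2-SVP, 14.0 kcal/mol at ωB97X-D/6-311+G(d,p), 16.7 kcal/mol at ωB97X-D/def2-SVP, 17.6 kcal/mol at ωB97X-D/def2-TZVP and 12.7 kcal/mol at PBE0-D3(BJ)/def2-TZVP. The blind forecast of 13.0 kcal/mol for the barrier in electronic energy with zero-point energy above the separated molecules at PBE0-D3(BJ)/def2-TZVP//B3LYP-D3(BJ)/def2-SVP in the gas phase turned out 0.3 kcal/mol too high, which counts as a hit.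

How far has each bond come at the top of the pass? Here by bond order is meant the Wiberg bond order in the IAO basis, by charge the IAO charge, at B3LYP-D3(BJ)/def2-SVP. N5-O9 stands at 40% of its change in bond order at the transition state, while O9-O2 stands at 55% of its change in bond order. O9-C3 stands at 12% of its change in bond order, and the three forming and breaking bonds have made 36% of their change in bond order on average. Along the path O9-O2 changes before O9-C3. The blind forecast that the transition state would be early holds: the transition state is early.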